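In `CCC(=O)[C:6]1=[CH:9][C:7](=O)[C@@H:2]1OC>>CCC(=O)/[C:6]([CH:9]=[C:7]=O)=[CH:2]/OC`, one bond has to break, C7-C2, and no new bond forms between the labelled atoms. The reactant as drawn has a four-membered ring. C2 carries the methoxy group, C7 the carbonyl oxygen and C6 the propanoyl group. In the same step C6-C2 rises to a double bond, C7-C9 rises to a double bond, and C9-C6 drops to a single bond.

The step drawn here, read from left to right, is an electrocyclic ring opening of a cyclobutenone to a vinylketene.

How high is the barrier of this step? And does one saddle point carry one number, or several? The answer needs a convention: what follows is electronic energy at ωB97M-V/def2-TZVP on geometries from B3LYP-D3(BJ)/def2-SVP in the gas phase, with each barrier counted from the reactant at its lowest located minimum, wherever nothing else is named. For this ring opening the calculation gives a 36.5 kcal/mol barrier at ωB97M-V/def2-TZVP//B3LYP-D3(BJ)/def2-SVP in the gas phase, in electronic energy, above the reactant at its lowest located minimum.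

What becomes of that number once the molecule vibrates? With the zero-point term in place, the step has a 34.8 kcal/mol barrier at ωB97M-V/def2-TZVP//B3LYP-D3(BJ)/def2-SVP in the gas phase, in electronic energy with zero-point energy, above the reactant at its lowest located minimum.

And with thermal terms? Enthalpy comes next, and the computed value is a 34.9 kcal/mol barrier at ωB97M-V/def2-TZVP//B3LYP-D3(BJ)/def2-SVP in the gas phase, in enthalpy, above the reactant at its lowest located minimum. The harmonic free energy then brings a 34.8 kcal/mol barrier at ωB97M-V/def2-TZVP//B3LYP-D3(BJ)/def2-SVP in the gas phase, in free energy (harmonic, 1 atm), above the reactant at its lowest located minimum.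

What of the softest vibrations? The treatment of low modes after Grimme places the entropy of each vibration between that of a harmonic oscillator and that of a free rotor, nearer the rotor the softer the vibration, and it keeps zero-point energy and enthalpy harmonic. Treated that way, the step has a 34.9 kcal/mol barrier at ωB97M-V/def2-TZVP//B3LYP-D3(BJ)/def2-SVP in the gas phase, in free energy (low modes after Grimme, 1 atm), above the reactant at its lowest located minimum.

Does the standard state matter? On the molar scale the harmonic route gives a 34.8 kcal/mol barrier at ωB97M-V/def2-TZVP//B3LYP-D3(BJ)/def2-SVP in the gas phase, in free energy (harmonic, 1 M), above the reactant at its lowest located minimum. The route after Grimme on that scale gives a 34.9 kcal/mol barrier at ωB97M-V/def2-TZVP//B3LYP-D3(BJ)/def2-SVP in the gas phase, in free energy (low modes after Grimme, 1 M), above the reactant at its lowest located minimum.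

Now the same geometries under other functionals and basis sets: what does each give? One set of structures, the saddle point and the minima on both sides as optimised at B3LYP-D3(BJ)/def2-SVP, gives a barrier in electronic energy above the reactant at its lowest located minimum in the gas phase of 32.8 kcal/mol at B3LYP-D3(BJ)/def2-SVP, 33.2 kcal/mol at B3LYP/6-31G(d), 36.7 kcal/mol at ωB97X-D/6-311+G(d,p), 38.0 kcal/mol at ωB97X-D/def2-SVP and 36.5 kcal/mol at ωB97M-V/def2-TZVP.

How far does each stand from the level that made the geometries? With B3LYP-D3(BJ)/def2-SVP as the reference, B3LYP/6-31G(d)//B3LYP-D3(BJ)/def2-SVP moves the barrier, counted from the reactant at its lowest located minimum, by no more than 0.4 kcal/mol, in electronic energy in the gas phase: the two values count as about the same. Next in line, with B3LYP-D3(BJ)/def2-SVP as the reference, ωB97X-D/6-311+G(d,p)//B3LYP-D3(BJ)/def2-SVP gives a barrier, counted from the reactant at its lowest located minimum, that is 3.9 kcal/mol higher, in electronic energy in the gas phase. And finally, with B3LYP-D3(BJ)/def2-SVP as the reference, ωB97X-D/def2-SVP//B3LYP-D3(BJ)/def2-SVP gives a barrier, counted from the reactant at its lowest located minimum, that is 5.2 kcal/mol higher, in electronic energy in the gas phase.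

Where does the step lead, once the ring is open? The opening has a -15.0 kcal/mol reaction energy at B3LYP-D3(BJ)/def2-SVP in the gas phase, in electronic energy, between the minima at the two ends of the path. It also has a -10.4 kcal/mol reaction energy at ωB97M-V/def2-TZVP//B3LYP-D3(BJ)/def2-SVP in the gas phase, in electronic energy, between the minima at the two ends of the path.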